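`[CH:9]#[N+:7][NH-:2].CCOC(=O)[CH:5]=[C:6](C)C>>CCOC(=O)[C@@H:5]1[CH:9]=[N:7][NH:2][C:6]1(C)C`

`[CH:9]#[N+:7][NH-:2].CC(C)O[CH:5]=[C:6](C)C>>CC(C)O[C@@H:5]1[CH:9]=[N:7][NH:2][C:6]1(C)C`

The two reactions drawn here belong to one class: read from left to right, each is a 1,3-dipolar cycloaddition of a nitrile imine to an alkene.

Common to both reactions is the nitrile imine, a chain of three atoms, C9, N7 and N2, in which C9 carries one hydrogen, N7 a formal positive charge, and N2 one hydrogen and a formal negative charge. Its partner in each case is an alkene with the double bond C5-C6, and C6 bears two methyl groups in both. The drawn changes are also shared: a new bond C9-C5 forms, a new bond N2-C6 forms, and no bond breaks. C5-C6 drops to a single bond, and the triple bond C9-N7 of the drawing becomes a double bond in the product. The one group that is changed stands on C5, an atom of the new bond C9-C5, beside the hydrogen of that carbon. In the ethoxycarbonyl member it is an ethyl ester group, attached through its carbonyl carbon; in the isopropoxy member it is an isopropyl ether group, attached through its oxygen. Each product is a five-membered ring of C5, C9, N7, N2 and C6, a pyrazoline that keeps the hydrogen on N2 and the two methyl groups on C6 and carries the changed group on C5.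

Either member's barrier starts from the separated molecules; which barrier is the lower is said only for gaps over 1.0 kcal/mol; the level B3LYP-D3(BJ)/def2-SVP and the gas phase apply to every barrier here; no structure is optimised anew for the other kind of energy: geometries and harmonic frequencies are those of B3LYP-D3(BJ)/def2-SVP; to get the zero-point-corrected energy, the harmonic vibrations' zero-point energy is added to the electronic energy. In electronic energy the barrier is 3.6 kcal/mol for the ethoxycarbonyl member and 8.5 kcal/mol for the isopropoxy member; between the two lies a gap of 4.9 kcal/mol, the ethoxycarbonyl member being the lower. The ethoxycarbonyl member comes to a barrier of 4.9 kcal/mol in the zero-point-corrected energy, the isopropoxy member to one of 9.8 kcal/mol: the two lie 4.9 kcal/mol apart, and the ethoxycarbonyl member has the lower barrier. Going from electronic energy to the zero-point-corrected energy, the barrier of the ethoxycarbonyl member moves by +1.3 kcal/mol, that of the isopropoxy member by +1.3 kcal/mol: taken as the isopropoxy member's barrier less the ethoxycarbonyl member's, the gap is +4.9 kcal/mol before the change and after, the same to the tenth. Taking the counted pairs of the class together, 51 pairs of 66 reactions, a gap moves by 0.2 kcal/mol in the median where a barrier moves by 1.4 kcal/mol (sizes alone), and by 0.3 kcal/mol or less in eight pairs of ten; where the gap is called in electronic energy, in 34 pairs, the order holds in the zero-point-corrected energy in 32, turns in none and is too close to call in 2; this pair is among those counted. Where a further pair of the class comes in, the gap in the zero-point-corrected energy is estimated as the gap in electronic energy, plus or minus 0.3 kcal/mol in eight cases of ten; against a gap's 0.2 kcal/mol, a barrier's own median move is 1.4 kcal/mol: twice as much or more; these numbers leave aside how near the harmonic treatment comes to the truth. The gap of this pair moves by 0.0 kcal/mol, which lies within the 0.3 kcal/mol that covers eight cases of ten; and the order stands: the lower barrier is the ethoxycarbonyl member's in electronic energy and in the zero-point-corrected energy.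

How often such an estimate holds was counted on some computed cases of the class; for further cases it may hold less often.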